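What could the forecaster see? It had the reaction as drawn, `O=C[C:2](/[CH:4]=[CH:3]\[CH:1]=[CH2:5])=[O:6]>>O=C[C:2]1=[CH:4][CH:3]=[CH:1][CH2:5][O:6]1`, with the bonds that change in it and the level and medium asked for; every number of the calculation stayed hidden from it.

As drawn, from left to right, this step is a 6 pi electrocyclic ring closure.

What can be read from the drawing alone? The open chain runs from the carbonyl carbon C2 through C4, C3 and C1 to the methylene end C5, and a formyl group stands on C2. C5-O6 forms as the new bond. C2-O6 drops to a single bond, C4-C2 rises to a double bond, C3-C4 drops to a single bond, C1-C3 rises to a double bond and C5-C1 drops to a single bond. The drawn product holds a six-membered ring with one oxygen in it.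

What would a barrier have to pay for? The forecaster reasoned that the formyl group should pull electron density from the ketone and make the closure easier. The forecaster thought that the chain would have to take up a closing conformation at a cost counted into the barrier. The forecaster concluded that the barrier should carry both effects. How long should the new bond be at the transition state? The forecaster pictured it as still long and lying between a van der Waals approach and the finished single bond. And where on the path should the saddle point lie? The forecaster expected a modestly exergonic step and concluded that the transition state should be neither clearly early nor late but central.

Now the calculation. Is there a saddle point between the two ends? The optimised structure carries a single imaginary frequency of 457i cm-1. Along the path the bonds change in one stage.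

How high is the climb? That needs a convention first: what follows is electronic energy at ωB97M-V/def2-TZVP on geometries from B3LYP-D3(BJ)/def2-SVP in the gas phase wherever nothing else is named, with each barrier counted from the reactant at its lowest located minimum. Does the surrounding medium shift the height? Going from the gas phase to the SMD (solvation model based on density) continuum model of toluene at B3LYP-D3(BJ)/def2-SVP, in electronic energy, moves the barrier, counted from the reactant at its lowest located minimum, by 0.3 kcal/mol, which counts as about the same. Going from the gas phase to the SMD (solvation model based on density) continuum model of acetonitrile at B3LYP-D3(BJ)/def2-SVP, in electronic energy, moves the barrier, counted from the reactant at its lowest located minimum, by 0.2 kcal/mol, which counts as about the same. And does the height depend on the method? Keeping the structures of the saddle point and of the minima on both sides as B3LYP-D3(BJ)/def2-SVP gave them, the barrier in electronic energy above the reactant at its lowest located minimum in the gas phase is 19.2 kcal/mol at B3LYP-D3(BJ)/def2-SVP, 20.1 kcal/mol at B3LYP/6-31G(d), 21.4 kcal/mol at M06-2X/def2-TZVP, 21.1 kcal/mol at ωB97X-D/6-311+G(d,p) and 20.6 kcal/mol at ωB97M-V/def2-TZVP. The blind forecast of 22.0 kcal/mol for the barrier in electronic energy above the reactant at its lowest located minimum at ωB97M-V/def2-TZVP//B3LYP-D3(BJ)/def2-SVP in the gas phase was 1.4 kcal/mol too high, which counts as a hit.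

How do the two sides of the step compare? The calculation arrives at a reaction energy in electronic energy between the separate, relaxed molecules of the two sides at ωB97M-V/def2-TZVP//B3LYP-D3(BJ)/def2-SVP in the gas phase that comes to -5.2 kcal/mol.

What is the length of the new bond? The optimised structures show C5-O6 measuring 1.43 Å at the product end of the path and C5-O6 measuring 2.00 Å at the transition state. As to that distance, the forecast of 2.05 Å for C5-O6 was 0.05 Å too long, which counts as a hit.

One measure is needed next: by bond order is meant the Wiberg bond order in the IAO basis, by charge the IAO charge, at B3LYP-D3(BJ)/def2-SVP. For the methylene end the calculation has a charge of -0.23 e on C5 at the reactant end of the path and a charge of -0.11 e on C5 at the transition state. For the oxygen, a charge of -0.39 e on O6 at the reactant end of the path stands beside a charge of -0.37 e on O6 at the transition state.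

Then the bonds themselves. The saddle point shows a bond order of 0.38 for C5-O6, with a bond order of 1.50 for C2-O6 and a bond order of 1.29 for C4-C2. Along the carbon chain stand a bond order of 1.42 for C1-C3, a bond order of 1.41 for C3-C4 and a bond order of 1.43 for C5-C1. How far has the new bond come? C5-O6 has covered 37% of the way to its product bond order. On the place of the saddle point along the path, the blind forecast that the transition state would be central does not hold: the saddle point is early.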